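Look first at what sits on the reacting atoms. Here is the methoxy member as drawn: `CO/[CH:4]=[CH:9]/[CH:1]=[CH:5]/C.FC(F)C[CH:3]=[O:7]>>CO[C@@H:4]1[CH:9]=[CH:1][C@H:5](C)[O:7][C@H:3]1CC(F)F`. And here is the hydroxymethyl member: `C/[CH:5]=[CH:1]/[CH:9]=[CH:4]/CO.FC(F)C[CH:3]=[O:7]>>C[C@H:5]1[CH:1]=[CH:9][C@@H:4](CO)[C@H:3](CC(F)F)[O:7]1`. What do you see? Both dienes carry a methyl group on C5, and the aldehyde `[O:7]=[CH:3]CC(F)F` carries its difluoroethyl chain on C3. The one change stands on C4, which bears the methoxy group in one member and the hydroxymethyl group in the other. Which bonds must change? C4-C3 forms, C5-O7 forms, C9-C1 rises to a double bond, and C4-C9, C1-C5 and C3-O7 drop to single bonds. The change between the members therefore sits right on an atom that gains a bond.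

What would one expect from the drawings alone? The forecaster reasoned that the methoxy group should make the diene markedly richer toward the aldehyde carbon. It thought the hydroxymethyl group would neither enrich the diene nor withdraw from it. The forecaster judged that bonding the methoxy carbon to C3 would be a mismatch that discounts the benefit. The forecaster concluded that the methoxy member would have the lower barrier and that the mismatch would moderate the gap.

The level is ωB97M-V/def2-TZVP//B3LYP-D3(BJ)/def2-SVP in the gas phase, the energies are given in electronic energy and a barrier is counted from the separated molecules, unless something else is named. The blind forecast that the methoxy member would have the lower barrier does not hold: the barrier in electronic energy above the separated molecules at ωB97M-V/def2-TZVP//B3LYP-D3(BJ)/def2-SVP in the gas phase for the methoxy member, 24.2 kcal/mol, is higher than that for the hydroxymethyl member, 22.9 kcal/mol. On the size of the gap, the blind forecast of 2.0 kcal/mol for the gap by which the methoxy member would lie below the other, both barriers taken in electronic energy above the separated molecules at ωB97M-V/def2-TZVP//B3LYP-D3(BJ)/def2-SVP in the gas phase, came out 3.3 kcal/mol too large. Between the two members, the barrier in electronic energy above the separated molecules at ωB97M-V/def2-TZVP//B3LYP-D3(BJ)/def2-SVP in the gas phase of the hydroxymethyl member lies 1.3 kcal/mol below that of the methoxy member.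

Now you turn to the transition states. Both paths are exo, and the reacting atoms form a ring of six atoms. By bond order is meant the Wiberg bond order in the IAO basis, by charge the IAO charge, at B3LYP-D3(BJ)/def2-SVP. The group stands on C4. The bond to ask about next is C4-C3, and then C5-O7. The two members are about the same in the share of its change in bond order that C4-C3 has made, the share of its change in bond order that C5-O7 has made, the charge on C5 and the charge on O7, all at the transition state. The transition state is central in both members.

Where do you find a difference? On C4, the atom that carries the group, the charge on C4 at the transition state of the methoxy member, 0.04 e, is more positive than that at the transition state of the hydroxymethyl member, -0.18 e. And across the forming bond? The methoxy member shows a charge of 0.13 e on C3 at the transition state of the methoxy member, and the hydroxymethyl member shows a charge of 0.15 e on C3 at the transition state of the hydroxymethyl member.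

Where does each step end? The reaction energy in electronic energy between the separate, relaxed molecules of the two sides at ωB97M-V/def2-TZVP//B3LYP-D3(BJ)/def2-SVP in the gas phase for the hydroxymethyl member, -29.6 kcal/mol, is lower than that for the methoxy member, -25.1 kcal/mol.

And the barriers at the level of the geometries? The barrier in electronic energy above the separated molecules at B3LYP-D3(BJ)/def2-SVP in the gas phase for the methoxy member, 17.3 kcal/mol, is higher than that for the hydroxymethyl member, 15.3 kcal/mol.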